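Student: When somebody quotes "the barrier" of this cycloaddition, which number is meant?

Tutor: Start with the two molecules as drawn. The first, `[CH2:9]=[O+:5][O-:3]`, is a chain of three heavy atoms: a methylene carbon C9, doubly bonded to O5, which bears the formal positive charge, and then O3 with the formal negative charge. The second, `C[C:7]1=[CH:8]CCCC1=O`, is a six-membered ring with a ketone. Its double bond C8-C7 lies next to that carbonyl group: C7 carries a methyl group and is bonded to the carbonyl carbon, while C8 carries one hydrogen and continues into the chain of methylene groups.

In the product `C[C@@:7]12C(=O)CCC[C@@H:8]1[CH2:9][O:5][O:3]2` the bond C9-C8 forms and the bond O3-C7 forms, so a five-membered ring with two neighbouring oxygens is fused onto the six-membered one. C9-O5 drops to a single bond, and C8-C7 drops to a single bond. The saddle point located for this step has the exo shape.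

How high is that saddle point, and counted from where? A convention comes before any value: energies are given in electronic energy at ωB97M-V/def2-TZVP//B3LYP-D3(BJ)/def2-SVP in the gas phase, unless something else is named, and a barrier is counted from the separated molecules. Under that convention the calculation finds a -1.8 kcal/mol barrier in electronic energy above the separated molecules at ωB97M-V/def2-TZVP//B3LYP-D3(BJ)/def2-SVP in the gas phase.

What happens to the number when the zero is moved? With the other starting point, the same saddle point stands for a 3.6 kcal/mol barrier in electronic energy above the complex of the two partners at ωB97M-V/def2-TZVP//B3LYP-D3(BJ)/def2-SVP in the gas phase.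

How far apart do the two zeros lie at the level that supplied the geometries? There, counted from the complex of the two partners the barrier in electronic energy at B3LYP-D3(BJ)/def2-SVP in the gas phase is 7.9 kcal/mol higher than counted from the separated molecules. Keep basis-set superposition in mind: with a double-zeta basis, partners that sit close use each other's basis functions, so the complex and the saddle point both come out a few kcal/mol too low relative to the separated molecules.

What do other levels make of the same structures? Side by side, keeping the structures of the saddle point and of the minima on both sides as B3LYP-D3(BJ)/def2-SVP gave them, the barrier in electronic energy above the separated molecules in the gas phase is -5.6 kcal/mol at B3LYP-D3(BJ)/def2-SVP, 2.0 kcal/mol at B3LYP/6-31G(d), -4.4 kcal/mol at M06-2X/6-31G(d), -2.3 kcal/mol at PBE0-D3(BJ)/def2-TZVP and -1.8 kcal/mol at ωB97M-V/def2-TZVP. Each of these can also be quoted as a shift against the geometry's own level. For the first of them, going from B3LYP-D3(BJ)/def2-SVP to B3LYP/6-31G(d)//B3LYP-D3(BJ)/def2-SVP, in electronic energy in the gas phase, raises the barrier, counted from the separated molecules, by 7.6 kcal/mol. For the next, going from B3LYP-D3(BJ)/def2-SVP to M06-2X/6-31G(d)//B3LYP-D3(BJ)/def2-SVP, in electronic energy in the gas phase, raises the barrier, counted from the separated molecules, by 1.2 kcal/mol. And for the third, going from B3LYP-D3(BJ)/def2-SVP to PBE0-D3(BJ)/def2-TZVP//B3LYP-D3(BJ)/def2-SVP, in electronic energy in the gas phase, raises the barrier, counted from the separated molecules, by 3.3 kcal/mol.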